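`[CH2:2]=[N+:8]=[N-:5].CC(C)N(C)[C:7]#[N:1]`

The reacting atoms C2, N8, N5, N1 and C7 form a ring of five atoms at the saddle point of `[CH2:2]=[N+:8]=[N-:5].CC(C)N(C)[C:7]#[N:1]>>CC(C)N(C)[C:7]1=[N:1][N:5]=[N:8][CH2:2]1`. As drawn, from left to right, this step is a 1,3-dipolar cycloaddition of a diazo compound to a nitrile. Read from the left, the drawing joins the methylene carbon C2 of `[CH2:2]=[N+:8]=[N-:5]` to C7, the cyano carbon of `CC(C)N(C)[C:7]#[N:1]`, and the terminal nitrogen N5 to N1, the cyano nitrogen. Two new bonds, C2-C7 and N5-N1, close the ring of `CC(C)N(C)[C:7]1=[N:1][N:5]=[N:8][CH2:2]1`. N8, the central nitrogen of the diazo group, ends up bonded to C2 and N5 in that ring. C2-N8 drops to a single bond, and C7-N1, drawn triple on the left, is drawn double on the right. C7 keeps its amino nitrogen, with a methyl and an isopropyl group on it.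

The saddle point and the minima on both sides were optimised at B3LYP-D3(BJ)/def2-SVP in gas phase. Every other level discussed here is a single point on those geometries. How high is the barrier at the level of the optimisation, and what reaction energy goes with it? How far do the two numbers differ from level to level? Which level is right is a matter this discussion leaves open, and the discussion is confined to this one saddle point.

The level is B3LYP-D3(BJ)/def2-SVP in the gas phase and the energies are given in electronic energy, unless something else is named; a barrier is counted from the separated molecules. For the step as drawn, the calculation finds a barrier of 18.7 kcal/mol in electronic energy above the separated molecules at B3LYP-D3(BJ)/def2-SVP in the gas phase. The two sides of the reaction are related by a -23.2 kcal/mol reaction energy in electronic energy between the separate, relaxed molecules of the two sides at B3LYP-D3(BJ)/def2-SVP in the gas phase.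

What appears when the basis set alone is exchanged? That single point yields a barrier of 16.8 kcal/mol in electronic energy above the separated molecules at B3LYP-D3(BJ)/6-31G(d)//B3LYP-D3(BJ)/def2-SVP in the gas phase. It also yields a -26.5 kcal/mol reaction energy in electronic energy between the separate, relaxed molecules of the two sides at B3LYP-D3(BJ)/6-31G(d)//B3LYP-D3(BJ)/def2-SVP in the gas phase. Going from B3LYP-D3(BJ)/def2-SVP to B3LYP-D3(BJ)/6-31G(d)//B3LYP-D3(BJ)/def2-SVP, in electronic energy in the gas phase, lowers the barrier, counted from the separated molecules, by 1.9 kcal/mol.

The next level exchanges functional and basis set at once. The single point there returns a barrier of 19.7 kcal/mol in electronic energy above the separated molecules at PBE0-D3(BJ)/def2-TZVP//B3LYP-D3(BJ)/def2-SVP in the gas phase. Its counterpart for the two sides is a -29.7 kcal/mol reaction energy in electronic energy between the separate, relaxed molecules of the two sides at PBE0-D3(BJ)/def2-TZVP//B3LYP-D3(BJ)/def2-SVP in the gas phase.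

Two levels remain. They share one functional and differ in basis set, and the first of them keeps the basis set of the optimisation. That first single point brings a barrier of 21.8 kcal/mol in electronic energy above the separated molecules at ωB97X-D/def2-SVP//B3LYP-D3(BJ)/def2-SVP in the gas phase. Beside it stands a -28.6 kcal/mol reaction energy in electronic energy between the separate, relaxed molecules of the two sides at ωB97X-D/def2-SVP//B3LYP-D3(BJ)/def2-SVP in the gas phase. Going from B3LYP-D3(BJ)/def2-SVP to ωB97X-D/def2-SVP//B3LYP-D3(BJ)/def2-SVP, in electronic energy in the gas phase, raises the barrier, counted from the separated molecules, by 3.1 kcal/mol.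

The second single point brings a barrier of 24.3 kcal/mol in electronic energy above the separated molecules at ωB97X-D/def2-TZVP//B3LYP-D3(BJ)/def2-SVP in the gas phase. Beside it stands a -24.6 kcal/mol reaction energy in electronic energy between the separate, relaxed molecules of the two sides at ωB97X-D/def2-TZVP//B3LYP-D3(BJ)/def2-SVP in the gas phase. Going from B3LYP-D3(BJ)/def2-SVP to ωB97X-D/def2-TZVP//B3LYP-D3(BJ)/def2-SVP, in electronic energy in the gas phase, raises the barrier, counted from the separated molecules, by 5.6 kcal/mol.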